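`C[Si:6](C)(C)[O:4]/[CH:9]=[CH:1]\[CH:2]=[N:5]\C(F)(F)F`

Study notes, one silyl step. On the left side O4 carries a trimethylsilyl group, Si6 with its three methyl groups, and N5 carries a trifluoromethyl group. The reaction as drawn: `C[Si:6](C)(C)[O:4]/[CH:9]=[CH:1]\[CH:2]=[N:5]\C(F)(F)F>>C[Si:6](C)(C)[N:5](C(F)(F)F)/[CH:2]=[CH:1]\[CH:9]=[O:4]`. The step drawn here, read from left to right, is a 1,5-shift of a silyl group from oxygen to nitrogen.

The reactant is an open chain of five atoms, O4, C9, C1, C2 and N5, with no formal charges. O4 is a silyl ether oxygen on C9, C9 is double-bonded to C1, and C2 is the imine carbon, double-bonded to N5. Each of the three chain carbons bears one hydrogen. The product is an aldehyde at the C9 end, with a carbon-carbon double bond next to it and a nitrogen at the far end of that double bond. This nitrogen, N5, has three partners: Si6, C2 and the carbon of the trifluoromethyl group.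

N5-Si6 forms and O4-Si6 breaks: Si6 passes from O4 to N5. C9-O4 rises to a double bond, and N5-C2 drops to a single bond. C2-C1 rises to a double bond, and C1-C9 drops to a single bond.

The geometries come from B3LYP-D3(BJ)/def2-SVP and stay the same at both levels; a reaction energy is the difference between the reactant and the product, each at its lowest located minimum; the energies are electronic, in the gas phase. From M06-2X/def2-TZVP to ωB97M-V/def2-TZVP this step's reaction energy goes from 5.0 kcal/mol to 4.7 kcal/mol, a shift of -0.3 kcal/mol. Within the class, over 66 counted steps, the shift has its median at -1.4 kcal/mol; -2.1 kcal/mol to -0.7 kcal/mol holds eight of ten; this step is among those counted and lies over that span. Given a further step of the class, take 1.4 kcal/mol off its reaction energy at M06-2X/def2-TZVP to estimate the one at ωB97M-V/def2-TZVP, with a margin of 0.7 kcal/mol, as far as that span reaches from the median; such a margin covers the move from one level to the other and says nothing of the error left at the second. Applied to this step, the rule turns 5.0 kcal/mol into 3.6 kcal/mol (less 1.4 kcal/mol), against 4.7 kcal/mol at ωB97M-V/def2-TZVP, 1.1 kcal/mol away, outside the margin.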